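`COC(=O)c1ccc([C:4]2=[CH:3][C@@H:9]3O[C@H:1]2[CH:2]=[CH:6]3)cc1>>COC(=O)c1ccc([C:4]#[CH:3])cc1.o1[cH:9][cH:6][cH:2][cH:1]1`

`F[C:4]1=[CH:3][C@H:9]2O[C@@H:1]1[CH:2]=[CH:6]2>>F[C:4]#[CH:3].o1[cH:9][cH:6][cH:2][cH:1]1`

The two reactions drawn here belong to one class: read from left to right, each is a retro-Diels-Alder loss of an alkyne from a 7-oxanorbornadiene to a furan.

Same core in both reactions: a six-membered carbon ring with one oxygen atom bridging across it. C1 and C9 are the bridgeheads, each with one hydrogen, and the oxygen is bonded to both of them. Two alkene bridges link C1 and C9: C4 and C3 on one side, C2 and C6 on the other.

Bond changes, the same in both: C9-C3 and C1-C4 break, and that releases the two-carbon unit C3 and C4 from the bicycle. C4-C3, drawn double in the reactant, is drawn triple in the alkyne. C9-C6 rises to a double bond, C2-C1 rises to a double bond, and C6-C2 drops to a single bond. The oxygen stays on C1 and C9, and the furan ring holds it with C1, C2, C6 and C9.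

The one group that changes is the one on C4. In the 4-(methoxycarbonyl)phenyl member, C4 carries a benzene ring with a methyl ester group at the ring position opposite C4. In the fluoro member, C4 carries a fluorine atom. In both, the group sits directly on a reacting atom, an end of a breaking bond, and C3 carries hydrogen.

Products: furan from both members, plus a terminal alkyne with the group of C4 still attached, the aryl alkyne from the 4-(methoxycarbonyl)phenyl member and fluoroacetylene from the fluoro member.

Both members' barriers are counted from the reactant at its lowest located minimum; at 1.0 kcal/mol or less a gap counts as too close to call; one set of geometries, from the gas phase, serves both media; all barriers here are electronic energies from one level, B3LYP-D3(BJ)/def2-SVP.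

The 4-(methoxycarbonyl)phenyl member comes to a barrier of 34.6 kcal/mol in the gas phase, the fluoro member to one of 43.5 kcal/mol; between the two lies a gap of 8.9 kcal/mol, the 4-(methoxycarbonyl)phenyl member being the lower.

In a conductor-like polarizable continuum model of toluene the barrier is 34.9 kcal/mol for the 4-(methoxycarbonyl)phenyl member and 43.7 kcal/mol for the fluoro member; the 4-(methoxycarbonyl)phenyl member's is the lower by 8.8 kcal/mol.

The change from the gas phase to the conductor-like model of toluene moves the 4-(methoxycarbonyl)phenyl member's barrier by +0.3 kcal/mol and the fluoro member's by +0.2 kcal/mol; with its sign, as the fluoro member's barrier less the 4-(methoxycarbonyl)phenyl member's, the gap reads +8.9 kcal/mol and then +8.8 kcal/mol: a move of 0.1 kcal/mol.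

Taking the counted pairs of the class together, 202 pairs of 157 reactions, 0.1 kcal/mol is the median size of a barrier's move and 0.1 kcal/mol that of a gap's; eight of ten gaps move by 0.2 kcal/mol or less; among the 95 pairs with a called gap in the gas phase the order is the same in the conductor-like model of toluene for 93, the other way round for none and too close to call for 2; this pair is among those counted.

With a further pair of the class in view, take the gap in the gas phase as the estimate of the gap in the conductor-like model of toluene, usually to within 0.2 kcal/mol; the barriers themselves move no further in this class: 0.1 kcal/mol in the median against 0.1 kcal/mol; these numbers leave aside how near the continuum model comes to the truth.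

This pair's gap moves by 0.1 kcal/mol, within the allowance of 0.2 kcal/mol; the order of the two holds, with the 4-(methoxycarbonyl)phenyl member the lower in the gas phase as in the conductor-like model of toluene.

How often such an estimate holds was counted on some computed cases of the class; for further cases it may hold less often.

With the geometries unchanged, a better level, ωB97M-V/def2-TZVP, gives gas-phase barriers of 41.9 kcal/mol for the 4-(methoxycarbonyl)phenyl member and 50.0 kcal/mol for the fluoro member.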